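The bonds to be made and broken stand in the drawn reaction: `c1([C@@](c2cncnc2)([OH:5])c2cc(c(Cl)cc2)Cl)ccccc1.c1c(N2CCCC2)cc[n+:7](c1)[C:9](=O)C(C)C.[O-:3]C(C(C)C)=O>>c1c(cncn1)[C@@]([O:5][C:9](C(C)C)=O)(c1ccccc1)c1ccc(Cl)c(c1)Cl.CC(C)C([OH:3])=O.c1[n:7]ccc(N2CCCC2)c1`. O5-C9 and H5-O3 form; C9-N7 and O5-H5 break. As drawn, the step is an acyl transfer from an acyl pyridinium ion to an alcohol, with a carboxylate taking the proton.

What sits on the reacting atoms? O5 belongs to the hydroxyl group of the substrate, and the carbon bearing that oxygen carries three rings: a phenyl ring, a six-membered ring with two nitrogens, and a phenyl ring with two chlorines. C9 is the carbonyl carbon of the isobutyryl pyrrolidinopyridinium. It bears an isopropyl group, and its third neighbour is N7, a ring nitrogen with a formal positive charge. The pyrrolidine ring stands on the carbon across the ring from N7. O3 is the oxygen of the isobutyrate that carries the formal negative charge. In the products, O5 is bonded to C9 in the ester, N7 is a neutral ring nitrogen, and the former H5 sits on O3.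

Where does H5 stand at the saddle point, between O5 and O3? The optimised structures have an O5-H5 distance of 1.01 Å in the path's first minimum and O5-H5 at 1.56 Å at the saddle. For the bond that replaces it, they have H5-O3 of length 1.03 Å at the transition state and H5-O3 at 1.01 Å at the path's product end.

And C9, with N7 on one side of the change and O5 on the other: how far is it from each? The computed geometries show C9-N7 measuring 1.46 Å at the reactant end and C9-N7 at 1.54 Å at the transition state. The new bond to C9 appears with an O5-C9 distance of 1.95 Å at the saddle and O5-C9 at 1.35 Å at the path's end.

How much bonding stands behind these lengths at the transition state? In the next lines, the Wiberg bond orders were computed with GFN2-xTB. Around H5, the computation yields a bond order of 0.13 for O5-H5 in the transition state and a bond order of 0.70 for H5-O3. Around C9, it finds a bond order of 0.80 for C9-N7 and a bond order of 0.38 for O5-C9.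

How high is the barrier for this arrangement of bonds? For the energies, the zero is the minimum at the start of the path, with gas-phase electronic energy; at the reactant end the molecules form a single complex. A neural network potential named OrbMol v2 provided both geometries and energies. The potential mimics ωB97M-V/def2-TZVPD. A small network taught on like steps at the potential's target DFT level adjusted the electronic energies and left the geometries unchanged. The calculation shows an activation barrier of 16.8 kcal/mol. The start is one located arrangement of the partners, in one conformer, which need not be the lowest.

And what is the energy of the whole step? The step comes out with a reaction energy of -13.0 kcal/mol, from one end of the path to the other, with the products still together as one complex. The electronic energies hold no zero-point energy, and a hydrogen moves in this step. A hydrogen bond that is not drawn joins the former H5 to N7 at the end. At the end of this path the pyridine has left the carbon; a shallow tetrahedral adduct on the way is not ruled out at the reference level.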